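`Cl[C:5]1=[CH:4][CH:3]=[CH:9]C1.c1coc([CH:1]=[O:7])n1`

Look at the drawing before any energy. On one side stands a cyclopentadiene with a group on C5, and on the other an aldehyde whose carbon C1 sits directly on an oxazole ring. The chloro case, as drawn, is `Cl[C:5]1=[CH:4][CH:3]=[CH:9]C1.c1coc([CH:1]=[O:7])n1>>Cl[C@@:5]12C[C@@H:9]([CH:3]=[CH:4]1)[C@@H:1](c1ncco1)[O:7]2`. C5 is one end of the diene, so whatever sits on it sits on a reacting atom, right where a new bond has to be made. The other end of the diene, C9, carries a hydrogen and is tied back to C5 through the ring methylene. C4 and C3 lie between the two ends, each with one hydrogen. On the aldehyde, `[O:7]=[CH:1]c1ncco1`, C1 bears a hydrogen, the double bond to O7 and the oxazole ring, which is attached through the carbon between its ring oxygen and its ring nitrogen.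

All five members make the same change. Two bonds form, C9-C1 and C5-O7, and the reacting atoms C5, C4, C3, C9, C1 and O7 make up a ring of six atoms at the transition state. C1-O7 drops to a single bond, C9-C3 drops to a single bond, C4-C5 drops to a single bond, and C3-C4 rises to a double bond. The ring methylene ends up as a one-carbon bridge, and the product is a bridged ether. For the chloro member that product is `Cl[C@:5]12[CH:4]=[CH:3][C@H:9](C1)[C@@H:1](c1ncco1)[O:7]2`. C5 then holds the group, O7, C4 and the methylene carbon.

The aldehyde stays the same throughout, and what varies is the group on C5. In the chloro member, `Cl[C:5]1=[CH:4][CH:3]=[CH:9]C1`, a chlorine atom sits on C5. In the methoxy member, `CO[C:5]1=[CH:4][CH:3]=[CH:9]C1`, the atom on C5 is an oxygen that carries a methyl. In the ethyl member, `CC[C:5]1=[CH:4][CH:3]=[CH:9]C1`, a saturated carbon sits on C5. In the methoxycarbonyl member, `COC(=O)[C:5]1=[CH:4][CH:3]=[CH:9]C1`, the atom on C5 is a carbonyl carbon. The methyl member, `C[C:5]1=[CH:4][CH:3]=[CH:9]C1`, again has a saturated carbon there. That gives four kinds of atom on C5: chlorine, oxygen, saturated carbon and carbonyl carbon, with ethyl and methyl sharing the third kind.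

What should such a group do to the climb? The forecaster reasoned that the diene would act as the donor toward an electron-poor aldehyde. Extra electron density in the diene and especially at C9 should lower the barrier, and a group that pulls density away or gets in the way at C5 should raise it. The methoxy group was thought to be the strongest donor, so the methoxy member should have the lowest barrier. Methyl and ethyl should be mild donors and close to each other, but the extra carbon of ethyl should get in the way of the arriving oxygen, and that should put ethyl just above methyl. The chloro group should pull density out of the diene and give little back, so its barrier should sit above those of methyl and ethyl. The methoxycarbonyl group should be a true acceptor and should also be in the way at C5, so the forecaster expected this member to have the highest barrier.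

How high is the climb for each group? Energies are given in electronic energy at ωB97M-V/def2-TZVP//B3LYP-D3(BJ)/def2-SVP in the gas phase and a barrier is counted from the separated molecules, unless something else is named. The blind forecast that the barriers would rise in the order the methoxy member, the methyl member, the ethyl member, the chloro member and the methoxycarbonyl member holds as far as the calculation tells them apart: in rising order of the barrier in electronic energy above the separated molecules at ωB97M-V/def2-TZVP//B3LYP-D3(BJ)/def2-SVP in the gas phase: the methoxy member, 9.9 kcal/mol; the methyl member, 13.2 kcal/mol, and the ethyl member, 13.4 kcal/mol, about the same; the chloro member, 16.3 kcal/mol; the methoxycarbonyl member, 19.4 kcal/mol. The five members span a range of 9.5 kcal/mol between the lowest and the highest value of the barrier in electronic energy above the separated molecules at ωB97M-V/def2-TZVP//B3LYP-D3(BJ)/def2-SVP in the gas phase in the series.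

Next comes the energy of the whole reaction, from the two separate starting molecules to the bridged ether. In rising order of the reaction energy in electronic energy between the separate, relaxed molecules of the two sides at ωB97M-V/def2-TZVP//B3LYP-D3(BJ)/def2-SVP in the gas phase: the ethyl member, -15.1 kcal/mol, and the methoxy member, -15.1 kcal/mol, and the methyl member, -14.9 kcal/mol, about the same; the chloro member, -13.6 kcal/mol; the methoxycarbonyl member, -7.6 kcal/mol. Does the reaction energy go along with the barrier here? Among the five members, in every pair that differs in both, the lower barrier in electronic energy above the separated molecules at ωB97M-V/def2-TZVP//B3LYP-D3(BJ)/def2-SVP in the gas phase goes with the lower reaction energy between the separate, relaxed molecules of the two sides; in two further pairs the barrier differs though the reaction energy does not.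

Now for the transition state itself. The bond orders are of Wiberg's kind, in the IAO basis, at B3LYP-D3(BJ)/def2-SVP. The transition state is central in all five members.

At that point the distance to look at is the one between the diene end and the aldehyde carbon, the carbon-carbon bond in the making. With oxygen, carbonyl carbon or chlorine on C5, the optimised structures have C9-C1 measuring 1.92 Å at the transition state of the methoxy member, C9-C1 measuring 1.93 Å at the transition state of the methoxycarbonyl member and C9-C1 measuring 1.96 Å at the transition state of the chloro member. With a saturated carbon on C5, they have C9-C1 measuring 1.98 Å at the transition state of the methyl member and C9-C1 measuring 1.99 Å at the transition state of the ethyl member. Does that distance go along with the barrier? Among the five members, in three of the five pairs that differ in both, the lower barrier in electronic energy above the separated molecules at ωB97M-V/def2-TZVP//B3LYP-D3(BJ)/def2-SVP in the gas phase goes with the shorter C9-C1 distance at the transition state, in the other two with the longer: the two do not go one way together; in four further pairs the barrier differs though that distance does not.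

Now the bond orders of the two new bonds, starting with the one that ties the aldehyde oxygen to the diene. In rising order of the share of its change in bond order that C5-O7 has made at the transition state: the methoxy member, 30%; the chloro member, 38%, and the methyl member, 39%, and the ethyl member, 40%, and the methoxycarbonyl member, 41%, about the same. Two members deserve a separate look at the carbon-carbon bond, the two with oxygen and carbonyl carbon on C5. C9-C1 has made 57% of its change in bond order at the transition state of the methoxy member, and at the transition state of the methoxy member, C9-C1 is further along than C5-O7. C9-C1 has made 57% of its change in bond order at the transition state of the methoxycarbonyl member, and at the transition state of the methoxycarbonyl member, C5-O7 is less advanced than C9-C1. Over both new bonds, the two forming bonds have made 44% of their change in bond order on average at the transition state of the methoxy member, and the two forming bonds have made 49% of their change in bond order on average at the transition state of the methoxycarbonyl member.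

One quantity remains, the synchronicity, which speaks to how evenly the two new bonds are made across the six-atom ring. In rising order of the synchronicity at the transition state: the methoxy member, 0.70; the chloro member, 0.82, and the methoxycarbonyl member, 0.83, and the methyl member, 0.85, and the ethyl member, 0.86, about the same.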